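`c1coc([C:5]#[N+:7][CH-:3][C:2]2=[C:4]([CH3:6])CCCC2)c1>>c1coc(/[CH:5]=[N:7]/[CH:3]=[C:2]2/CCCC[C:4]2=[CH2:6])c1` and `N#C[C:5]#[N+:7][CH-:3][C:2]1=[C:4]([CH3:6])CCCC1>>N#C/[CH:5]=[N:7]/[CH:3]=[C:2]1/CCCC[C:4]1=[CH2:6]`.

As drawn, from left to right, either reaction is a [1,6] shift of hydrogen from a methyl group, cis to the dipole on the far carbon of the vinyl group, to the nitrile carbon of a C-vinyl nitrile ylide, giving a 2-azatriene.

The single change between the two structures is the group on C5: the 2-furyl member carries a furan ring there, joined through the ring carbon next to its oxygen, and the cyano member carries a cyano group, joined through its carbon. Each reactant is a nitrile ylide built onto a six-membered carbon ring. C5 has a triple bond to N7, N7 bears the positive charge, and N7 is joined to C3, a carbon with one hydrogen and the negative charge. C3 is attached to the ring carbon C2. C2 has a ring double bond to C4, and C4 carries the methyl carbon C6. In both members the C6-H6 bond breaks and the C5-H6 bond forms. The hydrogen spans the chain C6, C4, C2, C3, N7, C5. Along that chain C6-C4 rises to a double bond, C2-C3 rises to a double bond, and C4-C2 drops to a single bond, while C5 ends with a double bond to N7. The changed group stands directly on an atom that gains a bond, and none of its own bonds changes in the drawing. The product in each member has the former H6 on C5 and C6 as a methylene end on the ring.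

Both members' barriers are counted from the reactant at its lowest located minimum; no structure is optimised anew for the other kind of energy: geometries and harmonic frequencies are those of B3LYP-D3(BJ)/def2-SVP; gaps of 1.0 kcal/mol or less are left uncalled; every barrier below is computed at B3LYP-D3(BJ)/def2-SVP in the gas phase; for the free energies every molecule counts as an ideal gas at 1 atm and 298.15 K. The 2-furyl member comes to a barrier of 13.3 kcal/mol in electronic energy, the cyano member to one of 15.6 kcal/mol, a gap of 2.3 kcal/mol with the 2-furyl member as the lower. For the 2-furyl member the barrier in free energy is 12.8 kcal/mol, for the cyano member it is 14.7 kcal/mol; the 2-furyl member's is the lower by 1.9 kcal/mol. From electronic energy to free energy the 2-furyl member's barrier moves by -0.5 kcal/mol and the cyano member's by -0.9 kcal/mol; the cyano member's barrier less the 2-furyl member's makes a gap of +2.3 kcal/mol before the change and of +1.9 kcal/mol after, a move of 0.4 kcal/mol. For the 123 pairs counted in this class, which 113 reactions make up, barriers move by 0.7 kcal/mol in the median, gaps by 0.3 kcal/mol, each taken without its sign; in eight of ten pairs the gap moves by 0.8 kcal/mol at most; taken over the 40 pairs whose gap is called in electronic energy: the same order in free energy in 30, the other order in none, too close to call in 10; the class's count takes in this pair too. With a further pair of the class in view, take the gap in electronic energy as the estimate of the gap in free energy, usually to within 0.8 kcal/mol; the barriers themselves move at least twice as far: 0.7 kcal/mol in the median against 0.3 kcal/mol; the 0.8 kcal/mol comes from the spread of the gaps' moves and says nothing of the error of the harmonic treatment. Here the gap moves by 0.4 kcal/mol, which is within the allowance of 0.8 kcal/mol; the order of the two holds, with the 2-furyl member the lower in electronic energy as in free energy.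

How often such an estimate holds was counted on some computed cases of the class; for further cases it may hold less often.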